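Two bonds have to be made in `C1CC1[N+:6](=[CH2:8])[O-:3].FC(F)[C:9]#[CH:2]>>FC(F)[C:9]1=[CH:2][O:3][N:6](C2CC2)[CH2:8]1`, C8-C9 and O3-C2, and none has to be broken outright. The step drawn here, read from left to right, is a 1,3-dipolar cycloaddition of a nitrone to an alkyne. On the left, the nitrone carries a cyclopropyl group on N6, which bears the formal positive charge. O3, singly bonded to N6, bears the formal negative charge, and C8 is a methylene carbon doubly bonded to N6. The alkyne is a terminal one: C2 carries its hydrogen, C9 carries a difluoromethyl group, and a triple bond joins the two. On the right stands one neutral molecule with a ring of five atoms, running O3, N6, C8, C9, C2 and back to O3. The new bond C8-C9 joins the methylene carbon to the carbon that bears the difluoromethyl group, and the new bond O3-C2 joins the oxygen to the carbon that bears the hydrogen. C8-N6 drops to a single bond, and C9-C2, a triple bond on the left, is a double bond in the ring. The formal charges on N6 and O3 are gone, and N6 carries three single bonds, to O3, C8 and the cyclopropyl group. All energies are electronic energies in the gas phase; both levels are run on one set of geometries, from B3LYP-D3(BJ)/def2-SVP; by reaction energy is meant the difference between the separate, relaxed molecules of the two sides. This step's reaction energy is -54.5 kcal/mol at M06-2X/def2-TZVP and -57.1 kcal/mol at ωB97M-V/def2-TZVP, a shift of -2.6 kcal/mol. In this class, with 416 steps counted, the median shift is -2.8 kcal/mol, with eight of ten between -3.7 kcal/mol and -1.9 kcal/mol; this step is among those counted and lies inside that span. On a further step of the class, the reaction energy at ωB97M-V/def2-TZVP is estimated as the one at M06-2X/def2-TZVP less 2.8 kcal/mol, allowing 0.9 kcal/mol (how far that span reaches from its median); such a margin covers the move from one level to the other and says nothing of the error left at the second. Worked on this step, -54.5 kcal/mol less 2.8 kcal/mol makes -57.3 kcal/mol; the value computed at ωB97M-V/def2-TZVP is -57.1 kcal/mol, 0.2 kcal/mol away, inside the margin.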